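`C[C@H](c1cccc(C(F)(F)F)c1)[CH:7]=[O+:8][BH3-:3]`

The bond to make is H3-C7 and the bond to break is B3-H3, and both belong to this one step: `C[C@H](c1cccc(C(F)(F)F)c1)[CH:7]=[O+:8][BH3-:3]>>C[C@H](c1cccc(C(F)(F)F)c1)[CH2:7][O:8][BH2:3]`. Reading the left-hand structure the way I would read a reagent bottle, I see borane sitting on an aldehyde. Boron atom B3 carries three hydrogens, H3 among them, and its fourth bond goes to the carbonyl oxygen O8. As drawn, B3 has a formal negative charge and O8 a formal positive one, and the two cancel, leaving a neutral adduct. O8 is double-bonded to C7, the aldehyde carbon, which bears one hydrogen of its own. The remaining bond of C7 goes to a saturated stereocentre carrying a methyl group, a hydrogen and a benzene ring. That ring has a trifluoromethyl group in the meta position relative to the stereocentre. On the right-hand side, C7 is a methylene carbon with the former H3 as its new hydrogen, C7-O8 drops to a single bond, B3 bears two hydrogens and the oxygen, and the formal charges are gone.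

As drawn, this reaction is a hydride shift from boron to carbon in the Lewis adduct of a borane and a carbonyl compound; a card (a summary in numbers, counted over reactions of one class) of that class is counted over 31 such reactions that we have computed ourselves; all of them start from the adduct of an aldehyde whose formyl group stands on an aromatic ring, a propanal or 2-methylpropanal with an aromatic ring at position 2, or a ketone with an aromatic ring and a saturated carbon on its carbonyl carbon, and borane or dimethylborane, and have their barrier counted from that adduct, not from the free reactants; each holds 13 to 18 non-hydrogen atoms in all. Electronic energies throughout, at ωB97M-V/def2-TZVP//B3LYP-D3(BJ)/def2-SVP in the gas phase; barriers are measured from the minimum at the reactant end of the path. Half of the card's barriers lie under 13.2 kcal/mol, half over it; the middle eight tenths reach from 10.1 kcal/mol to 13.5 kcal/mol. For a member left out, the estimate by the others' median lies 1.3 kcal/mol from its calculated barrier on the mean; it comes within two kcal/mol for 71% of the members. Left out in its turn, this reaction is given 13.1 kcal/mol. The calculation on this reaction itself puts the barrier at 13.5 kcal/mol. The range of eight in ten of the card's barriers has this one at its upper edge, within 0.1 kcal/mol of that end. By 0.4 kcal/mol the estimate is too low: a miss smaller than the card's mean error, 1.3 kcal/mol. At the saddle point, for H3-C7 the card's middle eight tenths run from 1.93 Å to 2.16 Å, the card's estimate is 2.06 Å, the calculated length 2.10 Å; for B3-H3 the card's middle eight tenths run from 1.24 Å to 1.26 Å, the card's estimate is 1.24 Å, the calculated length 1.24 Å.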